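What has to happen to the bonds in `[CH:3]#[CH:2].CC(C)O[BH:8]OC(C)C>>CC(C)O[B:8](OC(C)C)[CH:3]=[CH2:2]`, and how far does its barrier depend on the calculation?

Let us take it patiently, starting from the bonds: C3-B8 and C2-H8 have to be made, and B8-H8 has to be broken. The step drawn here, read from left to right, is a hydroboration of an alkyne by a free monomeric borane, boron and hydrogen adding to one side over four centres. The alkyne here is ethyne: C2 and C3 are joined by a triple bond, and each carries one hydrogen of its own. Nothing else stands on either carbon, so as drawn the two ends are alike and the labels alone tell them apart. The borane is diisopropoxyborane. Its boron, B8, has three neighbours: H8 and two oxygen atoms. Each oxygen carries an isopropyl group, a central carbon with two methyl groups and a hydrogen. H8 is the one hydrogen on boron. In the product, C3 bears boron and one hydrogen, C2 bears two hydrogens, and a double bond joins C3 to C2. Boron now carries a vinyl group.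

Gas phase, electronic energies, barriers from the separated molecules; the geometries come from B3LYP-D3(BJ)/def2-SVP. 32.9 kcal/mol at B3LYP-D3(BJ)/def2-SVP, 38.4 kcal/mol at B3LYP-D3(BJ)/def2-TZVP: this step's barrier moves by +5.5 kcal/mol between the two. Eight of ten of the 67 steps of its class computed alike show a move between +3.5 kcal/mol and +5.6 kcal/mol, with a median of +4.1 kcal/mol: this step lies inside that span. Take the barrier at B3LYP-D3(BJ)/def2-SVP of a next step computed alike and add the median of its class; the barrier at B3LYP-D3(BJ)/def2-TZVP should lie within 1.5 kcal/mol of that: the sum lay that near in eight of ten or more of the steps counted. This step's own barriers, 32.9 kcal/mol at B3LYP-D3(BJ)/def2-SVP and 38.4 kcal/mol at B3LYP-D3(BJ)/def2-TZVP, differ by 5.5 kcal/mol; adding the median gives 37.0 kcal/mol and leaves 1.4 kcal/mol: within the allowance. This step belongs to the 67 steps counted.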